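`FC(F)[S@@:5]([S:1][CH3:4])=[O:2]`

Which bonds change in this step, and between which named atoms? The sulfur S5 carries a difluoromethyl group and a double bond to O2, and its neighbour S1 carries the methyl carbon C4, which bears H4 and two further hydrogens: `FC(F)[S@@:5]([S:1][CH3:4])=[O:2]>>[CH2:4]=[S:1].FC(F)[S:5][OH:2]`. The step drawn here, read from left to right, is a syn elimination of a thiosulfinate over five centres, giving a thiocarbonyl compound and a sulfenic acid. The S1-S5 bond breaks and the reactant parts into two molecules. H4 passes from C4 to O2: the C4-H4 bond breaks and the H4-O2 bond forms. C4-S1 rises to a double bond, and the thiocarbonyl product is the methylene carbon C4 bonded to S1. S5-O2 drops to a single bond, and the sulfenic acid has S5 between the difluoromethyl group and O2, which bears the former H4. At the saddle point the reacting atoms form a ring of five atoms. Every barrier here is an electronic energy at B3LYP-D3(BJ)/def2-SVP; no structure was relaxed in a solvent model: each such model acts on the gas-phase geometries as they are; the zero of every barrier is the reactant at its lowest located minimum. For this step the calculation gives a barrier of 17.5 kcal/mol in the gas phase and of 19.3 kcal/mol in a conductor-like polarizable continuum model of acetonitrile, a shift of +1.8 kcal/mol with the change of medium. Taking the 89 counted steps of the class together, the shift of the barrier has +0.9 kcal/mol as its median and +0.1 kcal/mol to +1.5 kcal/mol as the span of eight in ten; this step belongs to those counted and lies above that span. When a further step of the class is taken up, the barrier in the gas phase plus 0.9 kcal/mol serves as the estimate of the one in the conductor-like model of acetonitrile, plus or minus 0.8 kcal/mol (so far does the span reach from its median); the margin is as wide as the shift scatters in the class and says nothing of a model's accuracy; the margin of this class is larger than half of its median shift (0.8 kcal/mol against 0.9 kcal/mol): in eight of ten counted steps the barrier shifts the same way, by +0.1 kcal/mol at one end and +1.5 kcal/mol at the other. Worked through for this step, 17.5 kcal/mol plus 0.9 kcal/mol equals 18.4 kcal/mol; computed in the conductor-like model of acetonitrile, the barrier is 19.3 kcal/mol, a distance of 0.9 kcal/mol, outside the margin; the barrier in the gas phase, left as it is, lies 1.8 kcal/mol from the value computed in the conductor-like model of acetonitrile. Oxidised sulfur needs a larger basis than def2-SVP. On the same geometries the more reliable ωB97M-V/def2-TZVP gives this step a gas-phase barrier of 28.3 kcal/mol.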